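A: In `C[C@@H:8]1[CH:1]=[C:6](c2ncco2)[CH2:7][S:3]1(=O)=O>>C/[CH:8]=[CH:1]/[C:6](c1ncco1)=[CH2:7].O=[S:3]=O` two bonds have to break, C8-S3 and C7-S3, and none has to be made between atoms that are unbonded as drawn.

B: So nothing is made at all?

A: Only bond orders change among the carbons. C8-C1 rises to a double bond, C6-C7 rises to a double bond, and C1-C6 drops to a single bond.

B: Take me round the ring as drawn. What is linked to what?

A: It is a five-membered ring of C8, C1, C6, C7 and S3. S3 carries two oxygens, C8 carries a methyl group, and C6 carries an oxazole ring, joined through the carbon between that ring's nitrogen and oxygen. C1 and C6 share the one double bond of the five-membered ring.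

B: And C7?

A: C7 is a methylene group between C6 and S3. In the product it is the methylene end of the diene.

B: What leaves, and what remains?

A: S3 leaves with its two oxygens as sulfur dioxide, and C8, C1, C6 and C7 remain as a diene chain. One molecule gives two.

B: Count the carbon-carbon double bonds for me.

A: Outside the oxazole ring, the reactant has one, C1-C6, and the product has two, C8-C1 and C6-C7.

B: Does the oxazole ring take part?

A: Its atoms carry no labels, and none of its bonds stands among those that change. It stays attached to C6.

B: What about the stereocentre at C8?

A: In the reactant C8 bears four different groups: methyl, hydrogen, C1 and S3. In the product C8-S3 is lost, the stereocentre is gone, and the double bond C8-C1 is drawn trans, with the methyl group opposite C6.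

B: What does it cost to open the ring?

A: No structure was relaxed in a solvent: each number there rests on single points at the gas-phase geometries and is set against the gas phase; energies are electronic, at B3LYP-D3(BJ)/def2-SVP, the barrier counted from the minimum at the reactant end of the path; 0.5 kcal/mol or less counts as about the same. Breaking C8-S3 and C7-S3 in the same step takes a barrier of 18.4 kcal/mol in the gas phase in the calculation.

B: Acetonitrile raises the barrier by 0.4 kcal/mol in the conductor-like model and raises it by 0.4 kcal/mol in SMD: both count as about the same as in the gas phase. Toluene raises the barrier by 0.3 kcal/mol in the conductor-like model and raises it by 0.2 kcal/mol in SMD: both count as about the same as in the gas phase.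

A: Acetonitrile and toluene leave the barrier about where the other does, 0.1 kcal/mol apart, both in the conductor-like model.

B: The charges are IAO charges.

A: The labelled atoms as drawn are C8, C1, C6, C7 and S3: C8-S3 and C7-S3 break, C8-C1 and C6-C7 each rise to a double bond, and C1-C6 drops to a single bond.

B: Signs aside, the labelled atoms bear 0.60 e less charge at the transition state than at the reactant end of the path.

A: Of every 100 steps computed alike whose labelled atoms bear over 0.10 e less charge, signs aside, at the transition state, acetonitrile in the conductor-like model lowers the barrier in 31, leaves it about the same in 36 and raises it in 33: this step is one of the 36 with about the same barrier; in SMD acetonitrile leaves this step's barrier about the same. On the same geometries the more reliable ωB97M-V/def2-TZVP gives this step a gas-phase barrier of 32.0 kcal/mol.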